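`C[N-:4][N+:7]#[C:5]C(F)(F)F.C[C:9](C=O)=[CH2:3]`

Groups on the reacting atoms, straight from the drawing: C5 carries a trifluoromethyl group, N4 carries a methyl group, and N7 stands between them with those two atoms as its neighbours. On the other partner, C9 carries a methyl group and a formyl group, and C3 is a methylene end with two hydrogens.

Molecule one is `C[N-][N+]#CC(F)(F)F`, labelled `C[N-:4][N+:7]#[C:5]C(F)(F)F`. It is a chain of three reacting atoms: C5 is triple-bonded to N7, N7 bears the formal positive charge, and N4 bears the formal negative charge. Molecule two is `C=C(C)C=O`, labelled `C[C:9](C=O)=[CH2:3]`. This is methacrolein, an unsaturated aldehyde, and C9 and C3 are the two carbons of its carbon-carbon double bond. The aldehyde carbon is attached directly to C9, and the aldehyde group itself carries no label.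

The whole step as drawn is `C[N-:4][N+:7]#[C:5]C(F)(F)F.C[C:9](C=O)=[CH2:3]>>C[N:4]1[N:7]=[C:5](C(F)(F)F)[C@@:9](C)(C=O)[CH2:3]1`. Two bonds form in it. C5-C9 forms between the carbon with the trifluoromethyl group and the carbon with the methyl and formyl groups. N4-C3 forms between the methylated nitrogen and the methylene end. C5-N7 drops to a double bond, and C9-C3 drops to a single bond. At the transition state the reacting atoms form a ring of five atoms, and the aldehyde carbonyl group is s-cis to the reacting C9-C3 double bond.

The product is `CN1C[C@](C)(C=O)C(C(F)(F)F)=N1`, labelled `C[N:4]1[N:7]=[C:5](C(F)(F)F)[C@@:9](C)(C=O)[CH2:3]1`, a pyrazoline. Its five-membered ring runs N4, N7, C5, C9, C3 and back to N4, and the formal charges are gone. The methyl group stays on N4, and the trifluoromethyl group stays on C5, now a ring carbon. C9 is now a quaternary ring carbon with its methyl and formyl groups still attached, drawn as one configuration. C3 is a ring methylene between N4 and C9.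

This reaction's class has a card, which rests on 33 reactions of our own computing; each is, as drawn, a 1,3-dipolar cycloaddition of a nitrile imine to an alkene, and has a path that joins its two ends; all of them are computed here along the path that bonds the substituted carbon of the alkene to the carbon end of the dipole, and pair a nitrile imine with a 1,1-disubstituted alkene, allene, a doubly activated cyclic alkene or a doubly activated open-chain alkene. Energies are electronic energies at ωB97M-V/def2-TZVP//B3LYP-D3(BJ)/def2-SVP in the gas phase; a barrier counts from the separated molecules. From 3.4 kcal/mol to 11.7 kcal/mol run the middle eight tenths of the card's barriers; the median of all is 7.8 kcal/mol. The card's test on itself: each member is left out in turn and given the median of the others; the mean absolute error is 3.2 kcal/mol, and 39% of the estimates lie within two kcal/mol. Made without this reaction, the estimate is 8.0 kcal/mol. Its calculated barrier is 6.8 kcal/mol. Against the card's middle eight tenths this barrier lies inside the span. The estimate came out 1.2 kcal/mol too high, a miss smaller than the card's mean error of 3.2 kcal/mol. At the saddle point, for C5-C9 the card's middle eight tenths run from 2.29 Å to 2.45 Å, the card's estimate is 2.34 Å, the calculated length 2.43 Å; for N4-C3 the card's middle eight tenths run from 2.18 Å to 2.43 Å, the card's estimate is 2.36 Å, the calculated length 2.30 Å. By how far its bonds have changed, this is an early transition state.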